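`[n:7]1c2c(nc(C)nc2N2CCN(CC2)C)[n:5]([CH:6]2CC2)[c:1]1-[c:3]1[cH:4]ccc[c:2]1[Cl:9]`

You are looking at a six-membered ring fused to a five-membered ring, each holding ring nitrogens, and a benzene ring joined by a single bond to C1 of the five-membered ring. Here is the molecule: `[n:7]1c2c(nc(C)nc2N2CCN(CC2)C)[n:5]([CH:6]2CC2)[c:1]1-[c:3]1[cH:4]ccc[c:2]1[Cl:9]`. The six-membered ring carries a methyl group and a piperazine ring with a methyl group on its far nitrogen, and N5 holds a cyclopropyl ring through C6. What moves here? No bond forms or breaks: this is a rotation about the bond between two aromatic rings, through the plane. The moving part is the benzene ring, spinning on C3-C1 while the fused rings stay as the frame. Now look at what flanks that bond. Next to the axis, N5 bears a branched alkyl carbon, N7 is bare, C2 bears a chlorine and C4 bears a hydrogen. Behind both energies and geometries stands the neural network potential OrbMol v2. Start and end are drawn alike, and the drawing leaves the path open. Which atoms meet on the way through? Going through the plane brings C2 past N7 and C4 past N5. The passage with C2 facing N5 was not computed. How far does the benzene ring turn? The twist about C3-C1 reads 8° at the transition state, against about 60° before the turn and about 75° after the turn. The dihedral angle C2-C3-C1-N5 measures 169° at the saddle point. How tight does the chlorine side get? At the transition state, where C2 meets N7, Cl9···N7 is down to 2.85 Å. And on the other side? Where C4 passes N5, the nearest approach is H4···C6 at 2.27 Å. Does the frame give way at the joint? At the saddle point the angle C3-C1-N5 comes to 126°; it is 123° before the turn and 122° after the turn. And the bond itself? C3-C1 keeps the value 1.48 Å from start to end. Turn now to the energies and where they come from. The potential was trained to match ωB97M-V with def2-TZVPD. What does the passage cost you? Values are gas-phase electronic energy, measured from the starting minimum. The benzene ring has to climb a 9.3 kcal/mol barrier. The barrier belongs to a single starting conformer. Where does the turn end up? Counted from the start, the final form is 1.2 kcal/mol higher. From there the benzene ring faces a return barrier of 8.1 kcal/mol.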